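Let us begin with what you can read off the drawing, namely which groups sit on or next to the reacting atoms: `C=N[c:9]1o[n:3][cH:1][cH:4]1>>C=N[C:9]12O[N:3]1[CH:1]=[CH:4]2`. This step is classed by the bonds that change in it: a carbon-nitrogen bond forms, an aromatic carbon-carbon bond becomes a double bond, an aromatic carbon-carbon bond becomes a single bond, an aromatic carbon-nitrogen bond becomes a single bond, an aromatic carbon-oxygen bond becomes a single bond and an aromatic nitrogen-oxygen bond becomes a single bond; the other members are steps that start from one molecule, taken from two public data sets and computed anew, that share this pattern. The class takes in which changing bonds share an atom and leaves out all else in a structure; in size the members go up to 10 non-hydrogen atoms.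

What is the reactant? It is a five-membered aromatic ring, an isoxazole, that carries one substituent. Go round it once: C9, the ring oxygen, N3, C1, C4, and back to C9. Which group sits on C9? An imine group: C9 is bonded to a nitrogen outside the ring, and that nitrogen is doubly bonded to a terminal methylene. C1 and C4 each carry one hydrogen, and N3 carries none. What do C9 and N3 have in common? Both are bonded to the ring oxygen, which stands between them.

Which bonds change? C9-N3 forms, joining these two atoms directly. C1-C4 rises to a double bond, while C9-C4 and C1-N3 each drop to a single bond.

What do you get? A bicyclic product with two new rings: a three-membered ring of C9, the oxygen and N3, and a four-membered ring of C9, N3, C1 and C4, the two sharing the new C9-N3 bond. C9 now bears four single bonds, to the imine nitrogen, the oxygen, N3 and C4. N3 bears three, to the oxygen, C9 and C1. C1 and C4 each bear a hydrogen on the new double bond.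

Both barriers count from the minimum at the reactant end of the path, at B3LYP-D3(BJ)/def2-SVP, with geometries and harmonic frequencies of that level, as an ideal gas at 298.15 K and 1 atm; in this class one molecule passes through the saddle point. A free energy of activation holds more than the electronic barrier: the changes in zero-point energy and thermal enthalpy, and the entropy change times minus the temperature. This step has an electronic barrier of 93.1 kcal/mol; in free energy it stands at 89.4 kcal/mol: a correction of -3.7 kcal/mol. The entropy term alone comes to -0.6 kcal/mol: a single molecule keeps its translation and nearly all its rotation on the way to the saddle point. Over 32 counted steps of the class: a median correction of -3.5 kcal/mol, -4.0 kcal/mol to -2.4 kcal/mol for four in five; this step's correction lies inside that range. On a further step of the class take 3.5 kcal/mol off the electronic barrier and keep a margin of 1.1 kcal/mol: that held in at least four of five counted steps. Tried on this step: 93.1 kcal/mol with 3.5 kcal/mol taken off comes to 89.6 kcal/mol; the calculation gives 89.4 kcal/mol: 0.2 kcal/mol off, inside the margin.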